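`C/[CH:3]=[CH:1]/[CH2:9][O:7]/[CH:2]=[CH:8]\c1ccc(F)cc1`

A methyl group sits on C3, and a fluorophenyl group sits on C8. C3 is double-bonded to C1, and C8 is double-bonded to C2. O7 stands between C2 and the methylene carbon C9, and C9 is joined to C1. The reaction as drawn is `C/[CH:3]=[CH:1]/[CH2:9][O:7]/[CH:2]=[CH:8]\c1ccc(F)cc1>>C[C@@H:3]([CH:1]=[CH2:9])[C@H:8](c1ccc(F)cc1)[CH:2]=[O:7]`.

As drawn, from left to right, this step is a Claisen-type [3,3]-sigmatropic rearrangement of an allyl vinyl or allyl aryl ether, sulfide or amine.

Which bonds change? Comparing the two sides of the drawing, C8-C3 forms and O7-C9 breaks. C2-O7 rises to a double bond, and so does C9-C1. C8-C2 drops to a single bond, and C1-C3 drops to a single bond.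

What should the structures lead one to anticipate? The forecaster reasoned that the aryl group on C8 would conjugate with its double bond and that this would raise the barrier. The forecaster expected the same group to help the transition state and to give part of that back. The forecaster concluded that the barrier should lie somewhat above that of the bare parent. The forecaster reasoned that the carbon-oxygen bond would be the weaker one and that its cleavage would gain from the oxygen becoming a carbonyl. O7-C9 should therefore change ahead of C8-C3. The forecaster judged that a strongly exothermic step that makes a carbonyl from an ether should have an early transition state. A single saddle and a path in one stage were expected as well.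

Now the calculation. Unless something else is named, barriers are counted from the minimum at the reactant end of the path and given in electronic energy, in the gas phase, at B3LYP-D3(BJ)/def2-SVP. The charges are IAO charges and the bond orders are of Wiberg's kind, in the IAO basis.

Where does the transition state lie? The transition state lies at 39% of the stretch of the path in which the bonds change. The blind forecast that the transition state would be early does not hold: judged by how far the bond changes have come at the transition state, 45% on average (under 40% early, over 60% late), the transition state is central; the per cent of the stretch says where it lies on the way, which is another measure.

How high is that transition state? The calculation gives a barrier that comes to 30.1 kcal/mol in electronic energy above the minimum at the reactant end of the path at ωB97M-V/def2-TZVP//B3LYP-D3(BJ)/def2-SVP in the gas phase. The path's own energies show a barrier that comes to 23.4 kcal/mol in electronic energy above the minimum at the reactant end of the path at B3LYP-D3(BJ)/def2-SVP in the gas phase. The blind forecast of 30.0 kcal/mol for the barrier in electronic energy above the minimum at the reactant end of the path at B3LYP-D3(BJ)/def2-SVP in the gas phase came out 6.6 kcal/mol too high.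

Do C8-C3 and O7-C9 change together or one after the other? The blind forecast that O7-C9 would change before C8-C3 along the path holds: along the path C8-C3 lags behind O7-C9. O7-C9 is half changed at 30% of the stretch of the path in which the bonds change, and C8-C3 is half changed at 63% of that stretch.

In how many stages does the path run? The blind forecast that the path would run in one stage holds: along the path the bonds change in one stage.

The two bonds to watch on the way are C8-C3 and O7-C9. 49% of the way along the stretch of the path in which the bonds change, the electronic energy at B3LYP-D3(BJ)/def2-SVP in the gas phase lies 22.6 kcal/mol above the minimum at the reactant end of the path; C8-C3 measures 2.41 Å (bond order 0.33), O7-C9 measures 2.19 Å (0.22).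

Now C8-C3 and O7-C9 once more: 98% of the way along that stretch, the energy lies at 0.0 kcal/mol; C8-C3 measures 1.70 Å (bond order 0.85), O7-C9 measures 2.60 Å (0.02).

At 98% of that stretch the path is not yet at its end: the energy there lies 9.3 kcal/mol above the minimum at the product end of the path. The step comes with a -9.3 kcal/mol reaction energy in electronic energy between the minima at the two ends of the path at B3LYP-D3(BJ)/def2-SVP in the gas phase.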